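The forecaster thought of difficulty the moment the structures appeared. What has to be known before that thought can be weighed? The drawing comes before anything else: `COc1cccc([C:7]2=[C:5](Cl)[CH2:4][C:8](=[O:6])[CH2:1]2)c1>>COc1cccc([C:7]([C:5](Cl)=[CH2:4])=[CH2:1])c1.[C-:8]#[O+:6]`. The ring of the ketone has five members. C8 carries O6 as its carbonyl group and sits between the methylene carbons C1 and C4. C7 bears the methoxyphenyl group, C5 bears the chlorine, and the ring's double bond joins those two atoms. The bonds C4-C8 and C1-C8 break. C4-C5 and C7-C1 rise to double bonds, C5-C7 drops to a single bond, C8-O6 rises to a triple bond, and C8 leaves with O6 as carbon monoxide. As drawn, from left to right, this step is a cheletropic loss of carbon monoxide from a cyclic ketone to a diene.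

How hard should that be? The forecaster argued that this loss from a ring with one double bond would be difficult, since the diene and carbon monoxide would not lie much below the ketone in electronic energy. The forecaster expected the aryl group on C7 and the chlorine on C5 to extend conjugation in the forming diene, and it reasoned that both would trim the barrier somewhat.

What should the top of the path look like? The forecaster pictured an unsymmetrical transition state with one breaking bond longer than the other. The forecaster expected C1-C8 on the aryl side to be the more advanced bond, on the mistaken premise that the aryl ring should best delocalize partial radical or cationic character appearing at C7 and thus at C1; such character would in fact sit on C1 and C5, the ends of an allyl unit, and not on the middle carbon C7 that bears the aryl ring. It expected C4-C8 to be the shorter of the two, with both stretched beyond a normal single bond. The forecaster concluded that the transition state would be central, given ends that should lie near each other in electronic energy and bonds that should be stretched incompletely.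

Now the calculation, and a convention before any energy can mean anything: energies are given in electronic energy at ωB97M-V/def2-TZVP//B3LYP-D3(BJ)/def2-SVP in the gas phase, unless something else is named, and a barrier is counted from the minimum at the reactant end of the path. Is there one saddle point to speak of at all? The optimised transition state has a single imaginary frequency of 506i cm-1, and the path runs in one stage.

How high is the climb from the ketone? The calculation gives a 57.6 kcal/mol barrier in electronic energy above the minimum at the reactant end of the path at ωB97M-V/def2-TZVP//B3LYP-D3(BJ)/def2-SVP in the gas phase. The blind forecast of 48.0 kcal/mol for the barrier in electronic energy above the minimum at the reactant end of the path at ωB97M-V/def2-TZVP//B3LYP-D3(BJ)/def2-SVP in the gas phase came out 9.6 kcal/mol too low. And what separates the two ends of the path? Next comes a 24.7 kcal/mol reaction energy in electronic energy between the minima at the two ends of the path at ωB97M-V/def2-TZVP//B3LYP-D3(BJ)/def2-SVP in the gas phase. At this level the two ends lie further apart in energy than the forecaster expected.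

Lengths need a starting point, or a stretched bond says nothing. The optimised ketone has C4-C8 at 1.53 Å at the reactant end of the path and C1-C8 at 1.53 Å. What has become of the first of these at the top of the path? The structure there has C4-C8 at 2.16 Å at the transition state. The forecast of 2.10 Å for C4-C8 came out 0.06 Å too short, which counts as a hit. The second bond needs the same check, and the same structure has C1-C8 at 2.08 Å. The forecast of 2.25 Å for C1-C8 came out 0.17 Å too long. The guess that C4-C8 would be the shorter of the two bonds did not hold. How do the two share the motion across the top? Of the stretching of the two breaking bonds in the imaginary mode, C1-C8 makes up 56%.

How much of each bond remains at the top of the path? A measure of bonding comes in here: the bond orders are of Wiberg's kind, in the IAO basis and the charges are IAO charges, at B3LYP-D3(BJ)/def2-SVP. The breaking pair shows a bond order of 0.39 for C4-C8 at the transition state and a bond order of 0.43 for C1-C8. What of the carbon framework that stays? Its bonds show a bond order of 1.42 for C4-C5, a bond order of 1.38 for C7-C1 and a bond order of 1.34 for C5-C7. The carbonyl unit has a bond order of 2.26 for C8-O6. Its carbon carries a charge of 0.40 e on C8 at the reactant end of the path and a charge of 0.21 e on C8 at the transition state.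

One question remains: how far along is each breaking bond? C4-C8 has made 60% of its change in bond order, and C1-C8 has made 56% of its change in bond order. On average the two breaking bonds stand at 58% of their change in bond order. At the transition state, C4-C8 and C1-C8 are about equally far along. The blind forecast that the transition state would be central holds: the transition state is central.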